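In `Br[C:6]([CH:7]=[CH2:4])=[CH2:5].COC[C:8](C)=[S:9]>>COC[C@@:8]1(C)[CH2:5][C:6](Br)=[CH:7][CH2:4][S:9]1` I need two new bonds: C5-C8 and C4-S9. C8-S9 drops to a single bond. C5-C6 drops to a single bond, and C7-C4 drops to a single bond. C6-C7 rises to a double bond. I walk round the product ring: S9, C8, C5, C6, C7, C4. That makes six atoms. The bromine stays on C6, and C8 keeps its methyl and methoxymethyl groups.

The step drawn here, read from left to right, is a hetero-Diels-Alder reaction of a diene with a thiocarbonyl compound.

Now I pin down the structures. The saddle point and the minima on both sides were optimised at B3LYP-D3(BJ)/def2-SVP in the gas phase. Every other level I use is a single point on those structures. At the saddle point the reacting atoms form a ring of six atoms, and the shape is endo.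

Two questions stay open. What does each other level do to this barrier? How high is the barrier at each level?

I need my reference point now. Unless something else is named, barriers are counted from the separated molecules and given in electronic energy, in the gas phase, at B3LYP-D3(BJ)/def2-SVP.

I begin with the dispersion term. At B3LYP-D3(BJ)/def2-SVP, in electronic energy, the D3(BJ) dispersion term lowers the barrier, counted from the separated molecules, by 11.9 kcal/mol. Next I change the basis set alone: set against B3LYP-D3(BJ)/def2-SVP, B3LYP-D3(BJ)/def2-TZVP//B3LYP-D3(BJ)/def2-SVP raises the barrier, counted from the separated molecules, by 4.2 kcal/mol; both barriers are in electronic energy in the gas phase. I keep that basis set and take a new functional: set against B3LYP-D3(BJ)/def2-SVP, PBE0-D3(BJ)/def2-TZVP//B3LYP-D3(BJ)/def2-SVP raises the barrier, counted from the separated molecules, by 2.6 kcal/mol; both barriers are in electronic energy in the gas phase. Then I turn to another basis set again: set against B3LYP-D3(BJ)/def2-SVP, M06-2X/6-31G(d)//B3LYP-D3(BJ)/def2-SVP raises the barrier, counted from the separated molecules, by 3.3 kcal/mol; both barriers are in electronic energy in the gas phase. One level remains: set against B3LYP-D3(BJ)/def2-SVP, ωB97X-D/def2-SVP//B3LYP-D3(BJ)/def2-SVP raises the barrier, counted from the separated molecules, by 5.6 kcal/mol; both barriers are in electronic energy in the gas phase.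

Now I write down the barriers themselves, in the same order. The structures' own level carries a 2.6 kcal/mol barrier at B3LYP-D3(BJ)/def2-SVP in the gas phase, in electronic energy, above the separated molecules. I note a 14.5 kcal/mol barrier at B3LYP/def2-SVP//B3LYP-D3(BJ)/def2-SVP in the gas phase, in electronic energy, above the separated molecules. With the basis set changed, the calculation has a 6.8 kcal/mol barrier at B3LYP-D3(BJ)/def2-TZVP//B3LYP-D3(BJ)/def2-SVP in the gas phase, in electronic energy, above the separated molecules. The new functional on that basis set gives a 5.2 kcal/mol barrier at PBE0-D3(BJ)/def2-TZVP//B3LYP-D3(BJ)/def2-SVP in the gas phase, in electronic energy, above the separated molecules. I put down a 5.9 kcal/mol barrier at M06-2X/6-31G(d)//B3LYP-D3(BJ)/def2-SVP in the gas phase, in electronic energy, above the separated molecules. The remaining level brings an 8.2 kcal/mol barrier at ωB97X-D/def2-SVP//B3LYP-D3(BJ)/def2-SVP in the gas phase, in electronic energy, above the separated molecules.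

That leaves the far end of the step, and I keep the same order of levels. I open with a reaction energy of -41.7 kcal/mol at B3LYP-D3(BJ)/def2-SVP in the gas phase, in electronic energy, between the separate, relaxed molecules of the two sides. The next entry is a reaction energy of -31.9 kcal/mol at B3LYP/def2-SVP//B3LYP-D3(BJ)/def2-SVP in the gas phase, in electronic energy, between the separate, relaxed molecules of the two sides. Then I have a reaction energy of -36.0 kcal/mol at B3LYP-D3(BJ)/def2-TZVP//B3LYP-D3(BJ)/def2-SVP in the gas phase, in electronic energy, between the separate, relaxed molecules of the two sides. I add a reaction energy of -46.6 kcal/mol at PBE0-D3(BJ)/def2-TZVP//B3LYP-D3(BJ)/def2-SVP in the gas phase, in electronic energy, between the separate, relaxed molecules of the two sides. Beside it I place a reaction energy of -46.7 kcal/mol at M06-2X/6-31G(d)//B3LYP-D3(BJ)/def2-SVP in the gas phase, in electronic energy, between the separate, relaxed molecules of the two sides. My list closes with a reaction energy of -47.1 kcal/mol at ωB97X-D/def2-SVP//B3LYP-D3(BJ)/def2-SVP in the gas phase, in electronic energy, between the separate, relaxed molecules of the two sides.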